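In the diazo compound `C[CH:2]=[N+:6]=[N-:9]`, the carbon end C2 bears a methyl group and one hydrogen, and a double bond ties it to N6, the central nitrogen with the formal positive charge. N9, the terminal nitrogen, bears the formal negative charge and has no substituent. In the alkene `CS[CH:7]=[CH2:4]`, C7 bears a methylthio group and one hydrogen, and C4 is a methylene end with two hydrogens. The two molecules are drawn going to `CS[C@@H:7]1[C@@H:2](C)[N:6]=[N:9][CH2:4]1`. As drawn, from left to right, this step is a 1,3-dipolar cycloaddition of a diazo compound to an alkene.

Which atoms of the one molecule are joined to which atoms of the other? Two bonds form: C2-C7 and N9-C4. The carbon with the methyl group is joined to the carbon with the sulfur, and the terminal nitrogen is joined to the methylene end.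

What becomes of the multiple bonds already present? C2-N6 drops to a single bond. C7-C4 drops to a single bond. N6-N9 is drawn as a double bond on both sides of the arrow.

What is new in the product? It is a neutral ring of five atoms, with N6 and N9 adjacent in it. C2 now carries its methyl group and hydrogen between C7 and N6. C7 carries the methylthio group and hydrogen between C2 and C4. C4 is a ring methylene between C7 and N9. Both C2 and C7 are stereocentres as drawn.

The geometries come from B3LYP-D3(BJ)/def2-SVP; the barriers, electronic energies in the gas phase, count from the separated molecules. From B3LYP-D3(BJ)/def2-SVP to B3LYP-D3(BJ)/def2-TZVP this step's barrier goes from 10.1 kcal/mol to 12.3 kcal/mol: by +2.2 kcal/mol. Among the 633 steps of its class computed alike the median move is +2.9 kcal/mol; between +2.1 kcal/mol and +4.3 kcal/mol lie eight of ten: this step lies inside that span. A next step of this class computed alike: its barrier at B3LYP-D3(BJ)/def2-SVP plus the class's median, give or take 1.4 kcal/mol, is what to expect at B3LYP-D3(BJ)/def2-TZVP: it held in eight of ten or more of these steps. This step's own sum, 13.0 kcal/mol, misses its barrier at B3LYP-D3(BJ)/def2-TZVP by 0.7 kcal/mol: within the allowance.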